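In `C[N+:2](=[CH2:10])[CH-:3][C:8]1=[C:4]([CH3:6])CCC1>>C[N:2]([CH3:10])/[CH:3]=[C:8]1/CCC[C:4]1=[CH2:6]` one bond has to be made, H6-C10, and one has to be broken, H6-C6. As drawn, from left to right, this step is a [1,6] shift of hydrogen from a methyl group, cis to the dipole on the far carbon of the vinyl group, to the methylene end of a vinyl azomethine ylide, giving an N-methyl-1-aminodiene. The reactant, `[CH2:10]=[N+:2](C)[CH-:3][C:8]1=[C:4]([CH3:6])CCC1`, carries two formal charges as drawn: the positive charge stands on N2 and the negative charge on C3. N2 bears a methyl group, a double bond to the methylene carbon C10 and a single bond to C3. C3 bears one hydrogen and is joined to the ring carbon C8. C8 is double-bonded to the ring carbon C4, and C4 bears the methyl carbon C6, which holds H6 and two further hydrogens. The carbocycle has five members, three of them methylene groups. The product, `[CH2:6]=[C:4]1CCC/[C:8]1=[CH:3]/[N:2](C)[CH3:10]`, has no formal charges. The former H6 now stands on C10, which has become a methyl group, and N2-C10 drops to a single bond. C8-C3 rises to a double bond, C4-C8 drops to a single bond, and C6-C4 rises to a double bond, which leaves C6 as a methylene end on the ring. One level throughout, B3LYP-D3(BJ)/def2-SVP, gas phase, geometries and harmonic frequencies included; in this class one molecule passes through the saddle point; each barrier is taken from the reactant at its lowest located minimum. The zero-point energy is the vibrational energy left at absolute zero; the saddle point's share less the starting point's is added to the electronic barrier. A correction of -1.7 kcal/mol leads from this step's barrier of 5.9 kcal/mol in electronic energy to 4.2 kcal/mol with zero-point energy. Four in five corrections among 127 counted steps of this class fall between -2.1 kcal/mol and -1.2 kcal/mol; the median is -1.6 kcal/mol; the step told here lies inside that range. For a further step of the class: its electronic barrier less 1.6 kcal/mol, margin 0.5 kcal/mol: enough in at least four of five counted steps. Tried on this step: 5.9 kcal/mol with 1.6 kcal/mol taken off comes to 4.3 kcal/mol; the calculation gives 4.2 kcal/mol: 0.1 kcal/mol off, inside the margin.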